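`Fc1ccc(-c2cccc([C:1]3=[CH:8][C:2](=[O:7])[C:9](=[O:10])[O:6]3)c2)cc1`

C9 carries the exocyclic oxygen O10 as a carbonyl group and sits between the ring oxygen O6 and C2. C2 carries O7 as another carbonyl group and is bonded to C8, which bears one hydrogen. C8 is double-bonded to C1. C1 stands between C8 and O6 in the five-membered ring and bears the fluorinated biphenyl group.

What happens to this ring? The step as drawn is `Fc1ccc(-c2cccc([C:1]3=[CH:8][C:2](=[O:7])[C:9](=[O:10])[O:6]3)c2)cc1>>Fc1ccc(-c2cccc([C:1]([CH:8]=[C:2]=[O:7])=[O:6])c2)cc1.[C-:9]#[O+:10]`.

The step drawn here, read from left to right, is a loss of carbon monoxide from a furan-2,3-dione to an alpha-oxoketene.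

Which bonds change? O6-C9 and C9-C2 break. O6-C1 rises to a double bond, C2-C8 rises to a double bond, C9-O10 rises to a triple bond and C8-C1 drops to a single bond.

What should the height of the climb depend on? The forecaster reasoned that dipole repulsion between the adjacent carbonyl groups would lower the cost of pulling C9 out. It expected the aryl group on C1 to delocalise charge on the O6 side. Breaking two bonds at once should still demand reorganisation of the ring.

And the balance of the reaction? The forecaster reasoned that the triple bond of carbon monoxide and two well-stabilised carbonyl-type groups would favour the product side. It expected the loss of the dicarbonyl repulsion to help as well. Two single bonds would give way to one new pi bond plus a stronger carbon monoxide bond, and the forecaster concluded that the balance would be uphill.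

How high is the climb? What follows is electronic energy at ωB97M-V/def2-TZVP on geometries from B3LYP-D3(BJ)/def2-SVP in the gas phase wherever nothing else is named, with each barrier counted from the reactant at its lowest located minimum. The calculation finds a barrier of 28.1 kcal/mol in electronic energy above the reactant at its lowest located minimum at ωB97M-V/def2-TZVP//B3LYP-D3(BJ)/def2-SVP in the gas phase. The blind forecast of 32.0 kcal/mol for the barrier in electronic energy above the reactant at its lowest located minimum at ωB97M-V/def2-TZVP//B3LYP-D3(BJ)/def2-SVP in the gas phase was 3.9 kcal/mol too high.

What happens when the kind of energy changes? Zero-point energy is the vibrational energy that a molecule keeps even in its lowest state. Going from electronic energy to electronic energy with zero-point energy at B3LYP-D3(BJ)/def2-SVP in the gas phase lowers the barrier, counted from the reactant at its lowest located minimum, by 2.8 kcal/mol. That correction gives a barrier of 25.3 kcal/mol in electronic energy with zero-point energy above the reactant at its lowest located minimum at ωB97M-V/def2-TZVP//B3LYP-D3(BJ)/def2-SVP in the gas phase. Next in line stands a barrier of 26.1 kcal/mol in enthalpy above the reactant at its lowest located minimum at ωB97M-V/def2-TZVP//B3LYP-D3(BJ)/def2-SVP in the gas phase. The harmonic treatment brings a barrier of 23.8 kcal/mol in free energy (harmonic, 1 atm) above the reactant at its lowest located minimum at ωB97M-V/def2-TZVP//B3LYP-D3(BJ)/def2-SVP in the gas phase. The treatment of the low modes brings a barrier of 24.3 kcal/mol in free energy (low modes after Grimme, 1 atm) above the reactant at its lowest located minimum at ωB97M-V/def2-TZVP//B3LYP-D3(BJ)/def2-SVP in the gas phase. The standard state is the final term, and here the calculation has a barrier of 23.8 kcal/mol in free energy (harmonic, 1 M) above the reactant at its lowest located minimum at ωB97M-V/def2-TZVP//B3LYP-D3(BJ)/def2-SVP in the gas phase and a barrier of 24.3 kcal/mol in free energy (low modes after Grimme, 1 M) above the reactant at its lowest located minimum at ωB97M-V/def2-TZVP//B3LYP-D3(BJ)/def2-SVP in the gas phase.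

From where is the climb counted? The path has a minimum of its own at its reactant end. Counted from there, the calculation has a barrier of 28.1 kcal/mol in electronic energy above the minimum at the reactant end of the path at ωB97M-V/def2-TZVP//B3LYP-D3(BJ)/def2-SVP in the gas phase.

Where does the step lead? The blind forecast of 6.0 kcal/mol for the reaction energy in electronic energy between the separate, relaxed molecules of the two sides at ωB97M-V/def2-TZVP//B3LYP-D3(BJ)/def2-SVP in the gas phase was 8.3 kcal/mol too low. The step carries a 14.3 kcal/mol reaction energy in electronic energy between the separate, relaxed molecules of the two sides at ωB97M-V/def2-TZVP//B3LYP-D3(BJ)/def2-SVP in the gas phase. The path has a 12.4 kcal/mol reaction energy in electronic energy between the minima at the two ends of the path at ωB97M-V/def2-TZVP//B3LYP-D3(BJ)/def2-SVP in the gas phase. Its ends also show a 19.2 kcal/mol reaction energy in electronic energy between the minima at the two ends of the path at B3LYP-D3(BJ)/def2-SVP in the gas phase.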